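Start at the reactant end of the path, with the two molecules on the board. Here is the step, with labels on the reacting atoms: `[N-:4]=[N+:5]=[O:7].CCO[CH:1]=[C:9](C)C>>CCO[C@H:1]1[N:4]=[N:5][O:7][C:9]1(C)C`. As drawn, from left to right, this step is a 1,3-dipolar cycloaddition of nitrous oxide to an alkene.

Take the three-atom molecule: `[N-:4]=[N+:5]=[O:7]`. N4 carries the formal negative charge and N5 the formal positive charge, and O7 stands at the other end of the chain, double-bonded to N5. N4 is double-bonded to N5 as well. Now take the alkene: `CCO[CH:1]=[C:9](C)C`. C1 bears the ethoxy group and one hydrogen, C9 bears two methyl groups, and C1 and C9 share the double bond.

Now read across the arrow, and you can list the changes yourself. Two bonds form: O7-C9 and N4-C1. The five atoms C1, N4, N5, O7 and C9 end up in one ring, and you can count them in the drawing. C9-C1 drops to a single bond, and O7-N5 drops to a single bond. The ethoxy group stays on C1, and the two methyl groups stay on C9.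

So much you can read from the structures. For the rest you need the calculation, and two conventions go with it. Here the level is B3LYP-D3(BJ)/def2-SVP in the gas phase, energies are told in electronic energy and a barrier is measured from the complex of the two partners, save where something else is named. The bond orders are of Wiberg's kind, in the IAO basis.

Follow the atoms now, from the reactant end onward. How far apart do O7 and C9 stand on the way up, and N4 and C1? At 26% of the stretch of the path in which the bonds change, the electronic energy at B3LYP-D3(BJ)/def2-SVP in the gas phase is 25.9 kcal/mol above the complex of the two partners, with O7-C9 at 2.26 Å (bond order 0.17), N4-C1 at 2.22 Å (0.23).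

Keep your eye on O7, N4, C1 and C9. Where does the transition state lie? 43% of the stretch of the path in which the bonds change lies before the transition state. How high is it? In the calculation the climb comes to a barrier of 28.4 kcal/mol above the complex of the two partners, in electronic energy at B3LYP-D3(BJ)/def2-SVP in the gas phase. Beside it stands a barrier of 33.1 kcal/mol above the complex of the two partners, in electronic energy at ωB97M-V/def2-TZVP//B3LYP-D3(BJ)/def2-SVP in the gas phase. Is this transition state early or late? At the transition state the two forming bonds stand, on average, at 38% of their change in bond order; under 40% counts as early and over 60% as late, so it is early; the per cent of the stretch measures something else, the place on the way. The path runs in one stage.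

And where do O7 and C9, N4 and C1 stand on the far side of the barrier? At 100% of the stretch of the path in which the bonds change, the electronic energy at B3LYP-D3(BJ)/def2-SVP in the gas phase is 0.1 kcal/mol below the complex of the two partners, with O7-C9 at 1.55 Å (bond order 0.83), N4-C1 at 1.54 Å (0.91). From the point at 100% of that stretch the energy has 3.2 kcal/mol yet to fall to the minimum at the product end of the path. The calculation gives a reaction energy that comes to -3.3 kcal/mol between the minima at the two ends of the path, in electronic energy at B3LYP-D3(BJ)/def2-SVP in the gas phase.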